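`CC(C)(C1CCC1)[S@H+:8][SiH2-:3]`

The bonds to be made and broken, among S8, Si3 and H8, can be read from `CC(C)(C1CCC1)[S@H+:8][SiH2-:3]>>CC(C)(C1CCC1)[S:8][SiH3:3]`. The step drawn here, read from left to right, is a shift of a hydrogen from sulfur to silicon in the Lewis adduct of a silylene with a single thiol molecule, the second half of the insertion into the S-H bond, computed in the gas phase. On the reactant side stands `CC(C)([SH+:8][SiH2-:3])C1CCC1`, one molecule with a formal positive charge on S8 and a formal negative charge on Si3. S8 has three partners: H8, Si3 and a carbon of the alkyl group. Si3 has S8 and two hydrogens of its own. The alkyl group has one carbon bearing two methyl groups and a ring of four carbons. On the product side stands `CC(C)([S:8][SiH3:3])C1CCC1`, one neutral molecule with no formal charge on any atom. Si3-H8 is the new bond on this side, and S8-H8 is gone. Si3 holds three hydrogens here, and S8 has two partners and no hydrogen. The comparison is of electronic energies in the gas phase; by reaction energy is meant the difference between the reactant and the product, each at its lowest located minimum; the two levels differ in how the energy is computed, not in the structures: the geometries are those of B3LYP-D3(BJ)/def2-SVP. The reaction energy of this step is -41.0 kcal/mol at B3LYP-D3(BJ)/def2-SVP, -42.7 kcal/mol at ωB97M-V/def2-TZVP; the shift is -1.7 kcal/mol. Over 141 counted steps of this class, the shift has its median at -1.7 kcal/mol; -2.5 kcal/mol to -0.9 kcal/mol holds eight of ten; this step is among those counted and lies inside that span. As to a further step of the class, its reaction energy at B3LYP-D3(BJ)/def2-SVP less 1.7 kcal/mol stands for the one at ωB97M-V/def2-TZVP, usually to within 0.8 kcal/mol (how far that span reaches from its median); the margin is on the shift between the two levels alone, not on how accurate either level is. Worked on this step, -41.0 kcal/mol less 1.7 kcal/mol makes -42.7 kcal/mol: the value at ωB97M-V/def2-TZVP, to the tenth; without the median shift the two values lie 1.7 kcal/mol apart.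

How often such an estimate holds was counted on some computed cases of the class; for further cases it may hold less often.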